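Which bonds have to be made and broken when `C[SiH:2](C)[CH2:1][C:4](c1ccc(C(F)F)cc1)=[O:7]>>C[SiH:2](C)[O:7][C:4](c1ccc(C(F)F)cc1)=[CH2:1]` is read from left to right, and what stands at each reacting atom? The bond Si2-O7 has to be made and the bond Si2-C1 has to be broken. The step drawn here, read from left to right, is a 1,3-shift of a silyl group from carbon to oxygen. The reactant, `C[SiH:2](C)[CH2:1][C:4](=[O:7])c1ccc(C(F)F)cc1`, is a ketone that carries a silyl group on its alpha carbon. The carbonyl carbon C4 has three neighbours: the doubly bonded oxygen O7, the methylene carbon C1 and a carbon of an aromatic ring. That ring is a six-membered benzene ring with two substituents, the carbonyl carbon C4 at one position and a difluoromethyl group para to it. C1 bears two hydrogens and is bonded to C4 on one side and to Si2 on the other. Si2 has four neighbours: two methyl groups, one hydrogen and C1. O7 is bonded to C4 alone. No atom in either structure carries a formal charge, and reactant and product are isomers. The reacting atoms form the chain Si2, C1, C4, O7, and the silyl group moves from one end of the three-atom unit C1, C4, O7 to the other end. Two further bonds change their order in the same step. C1-C4 rises to a double bond, and C4-O7 drops to a single bond. The product, `[CH2:1]=[C:4]([O:7][SiH:2](C)C)c1ccc(C(F)F)cc1`, is a silyl enol ether: O7 now bears Si2 as well as C4, and C1 has become a terminal methylene end, doubly bonded to C4. B3LYP-D3(BJ)/def2-SVP, gas phase, for energies, geometries and harmonic frequencies alike; in this class one molecule passes through the saddle point, and both barriers count from the reactant at its lowest located minimum. Added here is the change in zero-point energy, the energy that a molecule's vibrations keep even at absolute zero. This reaction's barrier: 32.2 kcal/mol in electronic energy, 31.1 kcal/mol with zero-point energy; the correction is -1.1 kcal/mol. 135 reactions counted for the class: a median correction of -1.0 kcal/mol, four in five between -1.2 kcal/mol and -0.8 kcal/mol. What to try on a further reaction of the class: take off 1.0 kcal/mol, allow a margin of 0.2 kcal/mol; at least four cases in five stayed inside that. Here: 31.2 kcal/mol with the median correction, 31.1 kcal/mol by the calculation: 0.1 kcal/mol apart, inside the margin.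

How often such an estimate holds was counted on some computed cases of the class; for further cases it may hold less often.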